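Start with the drawing, the thing a bench chemist has in hand: `CCC/C(C)=[C:4]1/[CH2:2][C:6](=O)[O:3]1`. The molecule carries a four-membered ring with one oxygen in it. C6 is a carbonyl carbon, with its carbonyl oxygen outside the ring, and it is bonded to the ring oxygen O3 and to the ring methylene C2. C4 stands between O3 and C2 and carries a double bond out of the ring. The other carbon of that double bond bears a methyl group and a propyl group.

The ring has four bonds, in two opposite pairs, and each pair marks one way to take the ring apart. One path cuts C2-C6 and O3-C4: `CCC/C(C)=[C:4]1/[CH2:2][C:6](=O)[O:3]1>>CCCC(C)=[C:4]=[CH2:2].O=[C:6]=[O:3]`. C6 leaves with O3 and the carbonyl oxygen as carbon dioxide, `O=[C:6]=[O:3]`. C6-O3 rises to a double bond. C2-C4 also rises to a double bond, and the chain that remains is `[CH2:2]=[C:4]=C(C)CCC`, with two double bonds meeting at C4.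

The other path cuts the opposite pair, C2-C4 and C6-O3: `CCC/C(C)=[C:4]1/[CH2:2][C:6](=O)[O:3]1>>CCCC(C)=[C:4]=[O:3].O=[C:6]=[CH2:2]`. Now C6 leaves with C2 and the carbonyl oxygen as the parent ketene, `[CH2:2]=[C:6]=O`. C2-C6 rises to a double bond. O3 stays on C4, O3-C4 rises to a double bond, and the methyl and propyl groups end up on a second ketene, `CCCC(C)=C=O`.

The same ring, then, and two opposite cuts. Each path has two bonds to break, and that raises some plain questions. How far has each breaking bond come at each transition state? How high is each barrier? Do the two bonds of a path go evenly? And where do the separated products lie relative to the ring?

Bond change comes first, and for it bond orders are Wiberg bond orders in the IAO basis, at B3LYP-D3(BJ)/def2-SVP. On the carbon dioxide side, the calculation has it that C2-C6 has covered 39% of the way to its product bond order at the transition state of the loss of carbon dioxide path, and O3-C4 has covered 81% of the way to its product bond order. Turning to the ketene side, C2-C4 has covered 27% of the way to its product bond order at the transition state of the loss of a ketene path, and C6-O3 has covered 86% of the way to its product bond order.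

Now the heights of the two transition states, both taken from the same ring. Barriers are counted from the reactant at its lowest located minimum; unless something else is named they are given in electronic energy, in the gas phase, at ωB97M-V/def2-TZVP//B3LYP-D3(BJ)/def2-SVP. On that basis, from the loss of carbon dioxide path to the loss of a ketene path the barrier in electronic energy above the reactant at its lowest located minimum at ωB97M-V/def2-TZVP//B3LYP-D3(BJ)/def2-SVP in the gas phase goes up by 6.3 kcal/mol, from 48.5 kcal/mol to 54.8 kcal/mol. The loss of carbon dioxide path is favoured over the loss of a ketene path, of the paths computed.

What sets the two transition states apart? Take the overall progress of the breaking bonds: the mean share of their change in bond order that the two breaking bonds have made at the transition state of the loss of carbon dioxide path, 60%, and that at the transition state of the loss of a ketene path, 56%, are about the same. Next comes the matter of evenness, where the synchronicity at the transition state of the loss of a ketene path, 0.48, is smaller than that at the transition state of the loss of carbon dioxide path, 0.65. Within each path, the two bonds can be set side by side. At the transition state of the loss of carbon dioxide path, C2-C6 is less advanced than O3-C4, and C6-O3 is further along than C2-C4 at the transition state of the loss of a ketene path. As for the place of each saddle point on its path, the transition state of the loss of carbon dioxide path is late, and the transition state of the loss of a ketene path is central.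

The two product sides are different molecules, with carbon dioxide on one and two ketenes on the other. For these separated products, the reaction energy in electronic energy between the separate, relaxed molecules of the two sides at ωB97M-V/def2-TZVP//B3LYP-D3(BJ)/def2-SVP in the gas phase on the loss of carbon dioxide path, 2.0 kcal/mol, is lower than that on the loss of a ketene path, 31.3 kcal/mol. Read at the method that gave the geometries, the barrier in electronic energy above the reactant at its lowest located minimum at B3LYP-D3(BJ)/def2-SVP in the gas phase on the loss of carbon dioxide path, 44.4 kcal/mol, is lower than that on the loss of a ketene path, 52.1 kcal/mol.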